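As drawn in `C[Si](C)(C)[C:8](/[CH:3]=[N:1]/C)=[N+:5]=[N-:2]>>C[Si](C)(C)[c:8]1[cH:3][n:1](C)[n:2][n:5]1`, a trimethylsilyl group sits on C8, the carbon that also bears the diazo unit, and a methyl group sits on N1, the imine nitrogen. Next to C8 stands C3, which bears one hydrogen and is doubly bonded to N1. As drawn, from left to right, this step is a ring closure of an alpha-diazoimine to a 1,2,3-triazole. The left side is an open chain with N2, N5, C8, C3 and N1 in a row, and N2 is the end of the diazo unit, with a formal negative charge on N2 and a formal positive charge on N5. The right side is a neutral five-membered ring of three adjacent nitrogens and two adjacent carbons. The new bond is N1-N2, which joins the imine nitrogen to the end nitrogen of the diazo unit and closes the ring. Reactant and product contain the same atoms, and no atom leaves its partner. With the ring written in localised double bonds, C3-C8 rises to a double bond, and N1-C3 and N5-C8 each drop to a single bond. On the product side, N1 has three partners: the methyl group, C3 and N2. One set of geometries, optimised at B3LYP-D3(BJ)/def2-SVP, serves both levels; a reaction energy is the difference between the reactant and the product, each at its lowest located minimum; all energies are electronic energies in the gas phase. At M06-2X/def2-TZVP this step's reaction energy is -17.8 kcal/mol; at ωB97M-V/def2-TZVP it is -20.7 kcal/mol; that is a shift of -2.9 kcal/mol. In this class, with 92 steps counted, the shift has its median at -2.4 kcal/mol; -2.9 kcal/mol to -1.8 kcal/mol holds eight of ten; this step, one of those counted, lies at the lower end of that span. Given a further step of the class, the reaction energy at ωB97M-V/def2-TZVP is estimated as the one at M06-2X/def2-TZVP less 2.4 kcal/mol, usually to within 0.6 kcal/mol, that span's farthest reach from its median; the margin is on the shift between the two levels alone, not on how accurate either level is. For this step the rule yields -17.8 kcal/mol less 2.4 kcal/mol, that is -20.2 kcal/mol, against -20.7 kcal/mol at ωB97M-V/def2-TZVP, a gap of 0.5 kcal/mol, inside the margin.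

How often such an estimate holds was counted on some computed cases of the class; for further cases it may hold less often.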